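`CC(C)[C:1]1=[CH:7][C@H:6]2[N:4]=[N:5][C@:3]1(C)[N:9]=[N:10]2`

Start with the two bridgehead carbons. C3 carries a methyl group and C6 a single hydrogen. What stands next to them? C1 sits beside C3 and bears an isopropyl group, while C7 sits beside C6 and bears one hydrogen. Three bridges of two atoms each link the bridgeheads: the carbons C1 and C7, the nitrogens N4 and N5, and the nitrogens N9 and N10.

Here is the step as drawn: `CC(C)[C:1]1=[CH:7][C@H:6]2[N:4]=[N:5][C@:3]1(C)[N:9]=[N:10]2>>CC(C)[c:1]1[c:3](C)[n:5][n:4][cH:6][cH:7]1.[N:10]#[N:9]`. As drawn, from left to right, this step is a retro-Diels-Alder loss of dinitrogen from the bicyclic adduct of an azine and an alkyne.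

What has to happen? Two bonds break, C3-N9 and N10-C6. The atoms N9 and N10 leave as dinitrogen, and C1, C7, C6, N4, N5 and C3 remain as one six-membered ring.

Now three questions for you. How high is the barrier of this step? From where do you count it? And what becomes of the figure when the level changes? Before we can talk about energies, fix the ground rules: the setting, unless another is named: electronic energy, ωB97M-V/def2-TZVP//B3LYP-D3(BJ)/def2-SVP, the gas phase, with a barrier measured from the reactant at its lowest located minimum.

So how high is the climb? The calculation finds a barrier of 1.9 kcal/mol in electronic energy above the reactant at its lowest located minimum at ωB97M-V/def2-TZVP//B3LYP-D3(BJ)/def2-SVP in the gas phase.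

From where is that counted? The left side holds one molecule, so separated partners play no part here. The minimum at the reactant end of the path, however, is a starting point of its own. Counted that way, the saddle point has a barrier of 1.9 kcal/mol in electronic energy above the minimum at the reactant end of the path at ωB97M-V/def2-TZVP//B3LYP-D3(BJ)/def2-SVP in the gas phase.

Now keep the structures and change the level. What do you get? In the calculation, one set of structures, the saddle point and the minima on both sides as optimised at B3LYP-D3(BJ)/def2-SVP, gives a barrier in electronic energy above the reactant at its lowest located minimum in the gas phase of 1.0 kcal/mol at B3LYP-D3(BJ)/def2-SVP, 1.5 kcal/mol at M06-2X/6-311+G(d,p), 2.1 kcal/mol at ωB97X-D/6-311+G(d,p), 2.4 kcal/mol at ωB97X-D/def2-SVP and 1.9 kcal/mol at ωB97M-V/def2-TZVP.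

How does each of these compare with the level that produced the geometries? Take the shifts in turn. For the first, going from B3LYP-D3(BJ)/def2-SVP to M06-2X/6-311+G(d,p)//B3LYP-D3(BJ)/def2-SVP, in electronic energy in the gas phase, moves the barrier, counted from the reactant at its lowest located minimum, by 0.5 kcal/mol: the two values count as about the same. For the second, going from B3LYP-D3(BJ)/def2-SVP to ωB97X-D/6-311+G(d,p)//B3LYP-D3(BJ)/def2-SVP, in electronic energy in the gas phase, raises the barrier, counted from the reactant at its lowest located minimum, by 1.1 kcal/mol. For the third, going from B3LYP-D3(BJ)/def2-SVP to ωB97X-D/def2-SVP//B3LYP-D3(BJ)/def2-SVP, in electronic energy in the gas phase, raises the barrier, counted from the reactant at its lowest located minimum, by 1.4 kcal/mol.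

And where does the step lead? Look at the other end of the path, where the ring and dinitrogen stand.

The step shows a reaction energy that comes to -63.4 kcal/mol in electronic energy between the minima at the two ends of the path at ωB97M-V/def2-TZVP//B3LYP-D3(BJ)/def2-SVP in the gas phase.

It also shows a reaction energy that comes to -62.4 kcal/mol in electronic energy between the minima at the two ends of the path at B3LYP-D3(BJ)/def2-SVP in the gas phase.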